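Which bonds change in the rearrangement `N#Cc1ccc([C:5]([CH2:3][O:6][CH:4]=[CH2:7])=[CH2:8])cc1>>N#Cc1ccc([C:5](=[CH2:3])[CH2:8][CH2:7][CH:4]=[O:6])cc1`, and how high is its barrier?

The bond to be made is C7-C8, and the bond to be broken is O6-C3. C7 is the methylene end of the vinyl group on O6, and C8 is the methylene end of the alkene whose inner carbon, C5, bears the aryl ring. O6 is joined to C3 and C3 is joined to C5, so the reactant holds a chain of six atoms, C7, C4, O6, C3, C5 and C8, with a double bond at each end. Those two ends are the atoms that meet: C7-C8 forms. The chain is cut in its middle, where O6-C3 breaks.

The two double bonds of the reactant then have to shift. C7-C4 drops to a single bond and C4-O6 rises to a double bond, so the vinyl ether end becomes an aldehyde, with C4 as its carbon. On the other side, C5-C8 drops to a single bond and C3-C5 rises to a double bond, so C3 is now the methylene end of the alkene on C5. Counting the bonds, one forms and one breaks, and the product again holds two double bonds outside the aryl ring and the cyano group. The aryl ring, with its cyano group para to C5, stays bonded to C5 on both sides of the arrow, and none of its own bonds is among those that change. All of these changes belong to one step, and at its saddle point the reacting atoms form a ring of six atoms in a boat shape. What remains is the height of the barrier on the way from the ether to the aldehyde.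

Energies are electronic, at B3LYP-D3(BJ)/def2-SVP; the barrier is counted from the minimum at the reactant end of the path; each number in a solvent rests on single points at the gas-phase geometries and is set against the gas phase; 0.5 kcal/mol or less counts as about the same. The calculation finds a barrier of 30.8 kcal/mol in the gas phase for this step. With the conductor-like model, acetonitrile lowers the barrier by 1.4 kcal/mol; toluene lowers it by 0.7 kcal/mol. With SMD, acetonitrile lowers the barrier by 1.7 kcal/mol; toluene lowers it by 1.2 kcal/mol. For each solvent the two continuum models, the conductor-like one and SMD, give barriers within 0.5 kcal/mol of each other. By charge is meant the IAO charge. The labelled atoms are C3, the methylene carbon on O6; C5, the carbon bearing the aryl ring; C8, the methylene end on C5; O6, the ether oxygen; and C4 and C7, the two vinyl carbons; at them C7-C8 forms, O6-C3 breaks, C4-O6 and C3-C5 rise to double bonds, and C7-C4 and C5-C8 drop to single bonds. At the transition state the labelled atoms bear 0.14 e more charge, signs aside, than at the reactant end of the path. Take 100 steps computed alike whose labelled atoms bear over 0.10 e more charge, signs aside, at the transition state: acetonitrile in the conductor-like model lowers the barrier in 64 of them, leaves it about the same in 20 and raises it in 16; this step is among the 64 with the lower barrier; in SMD acetonitrile lowers this step's barrier.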